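The path starts at its reactant end, where the ring of the tetrazole is still whole and every bond stands as drawn. The step as drawn is `C[c:9]1[n:8][n:1][n:4](-c2cccc(OC(F)(F)F)c2)[n:3]1>>C[C:9]#[N+:3][N-:4]c1cccc(OC(F)(F)F)c1.[N:8]#[N:1]`. The step drawn here, read from left to right, is a loss of dinitrogen from a 2,5-disubstituted tetrazole to a nitrile imine.

The reactant, `C[c:9]1[n:8][n:1][n:4](-c2cccc(OC(F)(F)F)c2)[n:3]1`, is a single molecule built on a five-membered ring of one carbon and four nitrogen atoms. Going round the ring from the carbon, the atoms are C9, N8, N1, N4 and N3, and N3 is bonded back to C9. Two of these atoms carry substituents. C9 bears a methyl group. N4 bears a phenyl ring, and that phenyl ring carries a trifluoromethoxy group at the meta position. N8, N1 and N3 carry no substituent, and N3 stands between the two substituted atoms. The bonds to the methyl group and to the phenyl ring are not among those that change, and both groups stay on their atoms from one end of the path to the other.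

Two bonds break, C9-N8 and N4-N1, and both belong to the ring. On one side, N8 and N1 lie between them, bonded to each other. On the other side lies N3, bonded to both C9 and N4. Cutting the ring at these two places gives two fragments. One is made of N8 and N1 alone, which leave as dinitrogen, `[N:8]#[N:1]`, and N1-N8 rises to a triple bond. The other holds C9, N3 and N4 as an open chain, the nitrile imine `C[C:9]#[N+:3][N-:4]c1cccc(OC(F)(F)F)c1`. In that chain C9-N3 rises to a triple bond, N3 carries a formal positive charge and N4 a formal negative charge. The methyl group stands at the carbon end of the chain and the substituted phenyl ring at the nitrogen end. No bond forms between atoms that were apart in the reactant: C9-N3 and N1-N8 are present at the start and change in order alone. One molecule goes in and two come out.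

Energies are electronic, at B3LYP-D3(BJ)/def2-SVP in the gas phase, counted from the minimum at the reactant end of the path; how far a bond has come means the share made of its change in Wiberg bond order between the path's two ends. The step has a barrier of 38.1 kcal/mol and a reaction energy of +16.8 kcal/mol. The saddle point in numbers: C9-N8 1.77 Å (bond order 0.54) and N4-N1 2.19 Å (bond order 0.30). 68%: so far, on the mean, the two breaking bonds have come at the saddle point; over 74 steps of the class, computed alike, the median is 68%, and the middle eight tenths run from 67% to 71%: this step lies at that median. Up to a reaction energy of +20.4 kcal/mol, their median, these steps make up the less uphill half, with saddle points at a median of 68%; the other half at 69%: within a point of each other: in this class the two halves do not part; this step is of the less uphill half. Three classes computed alike, in the order of their median reaction energies, each with that median and with the median of how far the bonds have come at its saddle points: 410 steps of the kind a 1,3-dipolar cycloaddition of a nitrile sulfide to an alkene: -33.6 kcal/mol, 27%; 53 steps of the kind a [2+2] cycloaddition of a ketene with an alkene to a cyclobutanone: -28.4 kcal/mol, 41%; this step's own class, 74 steps: +20.4 kcal/mol, 68%. On a next step of this step's class allow for 3 points to either side of the class's median: eight of ten or more of its steps lie within that. At the more reliable ωB97M-V/def2-TZVP the median reaction energy for the 1,3-dipolar cycloaddition of a nitrile sulfide to an alkene would be about -44 kcal/mol in place of -33.6 kcal/mol.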